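`C1C[C@H:8]2[N:3]=[N:9][C@@H:1]1[CH:5]=[N:6]2>>C1C[CH:8]=[N:6][CH:5]=[CH:1]1.[N:9]#[N:3]`

`c1ccc(C[C@@H]2C[C@@H:1]3[CH:5]=[N:6][C@H:8]2[N:3]=[N:9]3)cc1>>c1ccc(C[C@@H]2C[CH:1]=[CH:5][N:6]=[CH:8]2)cc1.[N:9]#[N:3]`

Read from left to right, both reactions drawn here are of one class: each is a retro-Diels-Alder loss of dinitrogen from the bridged adduct of an azine and an alkene or allene.

The core is the same in the hydrogen member and the benzyl member: a bridged bicycle of eight ring atoms, with two bridgehead carbons joined by three bridges of two atoms each. Every ring in it has six atoms. The bridgeheads are C1 and C8. One bridge is the azo unit: N9 sits on C1, N3 sits on C8, and the two nitrogens share a double bond. The second bridge is the imine unit: C5 sits on C1, N6 sits on C8, and C5 and N6 share a double bond. The third bridge is two saturated carbons.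

Reading the drawing from left to right, two bonds break, C1-N9 and N3-C8, and no new bond joins atoms that were apart. N9-N3 becomes the triple bond of dinitrogen. In the ring, C1-C5 rises to a double bond, N6-C5 drops to a single bond and C8-N6 rises to a double bond.

The one change is on the saturated bridge. In the hydrogen member, both of its carbons are methylene groups. In the benzyl member, the bridge carbon bonded to C8 carries a benzyl group in place of a hydrogen. That carbon is itself no reacting atom, and it stands next to C8, a reacting atom.

The products are dinitrogen and a single six-membered ring of five carbons and N6. In the benzyl member, that ring keeps the benzyl group.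

Two barriers that lie 1.0 kcal/mol or less apart count as too close to call; for either member a barrier is the height above the reactant at its lowest located minimum; no structure is optimised anew for either level: the geometries are those of B3LYP-D3(BJ)/def2-SVP; the kind of energy and the medium stay the same throughout: electronic energy, in the gas phase.

The barriers at B3LYP/def2-SVP are 7.5 kcal/mol for the hydrogen member and 10.2 kcal/mol for the benzyl member: the hydrogen member has the lower barrier, by 2.7 kcal/mol.

At B3LYP-D3(BJ)/def2-SVP one finds a barrier of 7.7 kcal/mol for the hydrogen member and of 9.3 kcal/mol for the benzyl member: the hydrogen member has the lower barrier, by 1.6 kcal/mol.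

Going from B3LYP/def2-SVP to B3LYP-D3(BJ)/def2-SVP, the barrier of the hydrogen member moves by +0.2 kcal/mol, that of the benzyl member by -0.9 kcal/mol; taken as the benzyl member's barrier less the hydrogen member's, the gap is +2.7 kcal/mol at B3LYP/def2-SVP and +1.6 kcal/mol at B3LYP-D3(BJ)/def2-SVP, a move of 1.1 kcal/mol.

Across 416 counted pairs of 385 reactions in this class, barriers move by 0.3 kcal/mol in the median, gaps by 0.1 kcal/mol, each taken without its sign; in eight of ten pairs the gap moves by 0.3 kcal/mol at most; of the 70 pairs with a called gap at B3LYP/def2-SVP the order is the same at B3LYP-D3(BJ)/def2-SVP for 51, the other way round for none and too close to call for 19; the class's count takes in this pair too.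

Where a further pair of the class comes in, the gap at B3LYP/def2-SVP stands for the gap at B3LYP-D3(BJ)/def2-SVP, give or take 0.3 kcal/mol in eight cases of ten; a single barrier is another matter: its median move, 0.3 kcal/mol, is at least twice the gap's, 0.1 kcal/mol; the 0.3 kcal/mol comes from the spread of the gaps' moves and says nothing of the error of either level.

The gap of this pair moves by 1.1 kcal/mol, which lies beyond the 0.3 kcal/mol that covers eight cases of ten; and the order stands: the lower barrier is the hydrogen member's at B3LYP/def2-SVP and at B3LYP-D3(BJ)/def2-SVP.

How often such an estimate holds was counted on some computed cases of the class; for further cases it may hold less often.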